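As drawn, `C/[N+:9]([CH2-:1])=[CH:6]\C#N` has a positively charged nitrogen, N9, between two carbons. One of them, C1, is a methylene end with the formal negative charge. The other, C6, carries one hydrogen and a cyano group. N9 also bears a methyl group. The second molecule, `Cl[C:4]#[CH:2]`, is an alkyne with a chlorine atom on C4 and a hydrogen on C2.

What has to happen to reach `C[N:9]1[CH2:1][CH:2]=[C:4](Cl)[C@@H:6]1C#N`? The bond C6-C4 forms and the bond C1-C2 forms, so a ring closes. The product ring as drawn has five members, and the chlorine and the cyano group end up on neighbouring ring carbons. The triple bond C4-C2 drops to a double bond, and the double bond N9-C6 drops to a single bond.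

How high is the saddle point of this step, and what does that question mean when two molecules become one? A convention is needed before any value can be given: barriers are counted from the separated molecules; unless something else is named they are given in electronic energy, in the gas phase, at ωB97M-V/def2-TZVP//B3LYP-D3(BJ)/def2-SVP.

What is the climb in that bare form? The saddle point lies at a barrier of 2.6 kcal/mol in electronic energy above the separated molecules at ωB97M-V/def2-TZVP//B3LYP-D3(BJ)/def2-SVP in the gas phase.

What does the vibrational ground state change? According to the frequencies, going from electronic energy to electronic energy with zero-point energy at B3LYP-D3(BJ)/def2-SVP in the gas phase moves the barrier, counted from the separated molecules, by 0.9 kcal/mol, which counts as about the same. The result is a barrier of 3.6 kcal/mol in electronic energy with zero-point energy above the separated molecules at ωB97M-V/def2-TZVP//B3LYP-D3(BJ)/def2-SVP in the gas phase.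

What comes once thermal terms are counted as well? The calculation puts the step at a barrier of 3.0 kcal/mol in enthalpy above the separated molecules at ωB97M-V/def2-TZVP//B3LYP-D3(BJ)/def2-SVP in the gas phase. For this step, going from electronic energy to enthalpy at B3LYP-D3(BJ)/def2-SVP in the gas phase moves the barrier, counted from the separated molecules, by 0.4 kcal/mol, which counts as about the same. The enthalpy of activation is the difference in heat content between the saddle point and the starting molecules.

What happens on the way to the free energy? Here going from electronic energy to free energy (harmonic, 1 atm) at B3LYP-D3(BJ)/def2-SVP in the gas phase raises the barrier, counted from the separated molecules, by 11.6 kcal/mol. That leaves a barrier of 14.3 kcal/mol in free energy (harmonic, 1 atm) above the separated molecules at ωB97M-V/def2-TZVP//B3LYP-D3(BJ)/def2-SVP in the gas phase.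

Does the handling of the low vibrational modes matter for this quantity? With the other treatment the computed value is a barrier of 14.7 kcal/mol in free energy (low modes after Grimme, 1 atm) above the separated molecules at ωB97M-V/def2-TZVP//B3LYP-D3(BJ)/def2-SVP in the gas phase.

And the standard state? With the harmonic treatment kept, the change of standard state leads to a barrier of 12.4 kcal/mol in free energy (harmonic, 1 M) above the separated molecules at ωB97M-V/def2-TZVP//B3LYP-D3(BJ)/def2-SVP in the gas phase. With both changes made, the same saddle point stands at a barrier of 12.8 kcal/mol in free energy (low modes after Grimme, 1 M) above the separated molecules at ωB97M-V/def2-TZVP//B3LYP-D3(BJ)/def2-SVP in the gas phase.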